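I begin at the reactant end of the path, with the left side of the drawing intact. The whole reaction as drawn is `C[C:9](CCC#N)=[O+:2][BH3-:1]>>C[C@@H:9](CCC#N)[O:2][BH2:1]`. As drawn, from left to right, this step is a hydride shift from boron to carbon in the Lewis adduct of a borane and a carbonyl compound.

I take the left side atom by atom. B1 holds three hydrogens, and H1 is one of them. B1 is also bonded to O2. It carries a formal negative charge. O2 has a double bond to C9 and a single bond to B1, and it carries a formal positive charge. C9 holds a methyl group and a chain of two methylene groups that ends in the cyano group. That chain stays as drawn on both sides.

Now the right side. The former H1 is bonded to C9. B1 keeps two hydrogens and its bond to O2. O2 is singly bonded to C9. C9 has four different neighbours: the former H1, O2, the methyl group and the chain. The drawing gives that centre a defined configuration. The right side carries no formal charge.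

I count what must change. H1-C9 forms. B1-H1 breaks. C9-O2 drops to a single bond. The atom to watch is H1, the one atom that changes partner, going from boron to carbon.

I fix my terms for the path. Unless something else is named, an energy here is an electronic energy at B3LYP-D3(BJ)/def2-SVP in the gas phase, and a barrier is counted from the minimum at the reactant end of the path. The bond orders are of Wiberg's kind, in the IAO basis.

Where does the transition state lie? The transition state comes at 1% of the stretch of the path in which the bonds change. I look at H1 and its two partners, B1 and C9. At 1% of the stretch of the path in which the bonds change the electronic energy at B3LYP-D3(BJ)/def2-SVP in the gas phase is 15.6 kcal/mol above the minimum at the reactant end of the path, with H1-C9 at 2.10 Å (bond order 0.05), B1-H1 at 1.24 Å (0.89).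

How high is the barrier? The calculation gives a barrier in electronic energy above the minimum at the reactant end of the path at B3LYP-D3(BJ)/def2-SVP in the gas phase that comes to 15.6 kcal/mol. Beside it stands a barrier in electronic energy above the minimum at the reactant end of the path at ωB97M-V/def2-TZVP//B3LYP-D3(BJ)/def2-SVP in the gas phase that comes to 13.4 kcal/mol.

How far have the two drawn bonds changed at the transition state? The two forming and breaking bonds have made 5% of their change in bond order at the transition state, on average: by that measure (under 40% early, over 60% late) it is early; where it lies on the way, in per cent of the stretch, is another measure. The path runs in one stage.

I go on along the stretch and read H1-C9 and B1-H1 once more, at its close. At 98% of the stretch of the path in which the bonds change the electronic energy at B3LYP-D3(BJ)/def2-SVP in the gas phase is 11.1 kcal/mol below the minimum at the reactant end of the path, with H1-C9 at 1.12 Å (bond order 0.87), B1-H1 at 1.99 Å (0.05). Even so, the point at 98% of that stretch is not the path's end: its energy stands 22.3 kcal/mol above the minimum at the product end of the path. The calculation finds a reaction energy of -33.4 kcal/mol in electronic energy between the minima at the two ends of the path at B3LYP-D3(BJ)/def2-SVP in the gas phase.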